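Start with what you can read off the drawing, the groups that sit on the reacting atoms: `CC(=O)O[C@@:1]1(C)[C:8](=O)[CH:7]=[C:2]1C>>CC(=O)O/[C:1](C)=[C:2](\C)[CH:7]=[C:8]=O`. As drawn, from left to right, this step is an electrocyclic ring opening of a cyclobutenone to a vinylketene.

What does the reactant hold? It holds a four-membered carbon ring with a ketone and a carbon-carbon double bond in it. Now take the atoms in turn, and you will see that each one carries something different. C1 is a saturated ring carbon with four different neighbours: the acetoxy group, joined through its ester oxygen, a methyl group, C8 and C2. So C1 is the stereocentre of the drawing. What stands next to it? On one side you find C8, the ketone carbon, which bears the carbonyl oxygen and no further substituent. On the other side you find C2, a carbon of the ring double bond, with a methyl group of its own. C7 completes the ring between C8 and C2: it is the other carbon of that double bond, and it carries the one hydrogen on the ring.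

Which ring bond is lost? Compare the labels on the two sides and you can name it: C8-C1 breaks, and the ring opens between the ketone carbon and the carbon with the acetoxy group. The other three ring bonds stay in place and change their order. C2-C1 rises to a double bond. C7-C2 drops to a single bond. C8-C7 rises to a double bond.

What is new in the product? You now have an open chain of four carbons. C1 bears its acetoxy and methyl groups on a new double bond to C2, and C8 is the ketene carbon, with one double bond to C7 and one to oxygen.

B3LYP-D3(BJ)/def2-SVP for energies, geometries and harmonic frequencies alike, an ideal gas at 298.15 K and 1 atm; in this class one molecule passes through the saddle point, and barriers count from the reactant at its lowest located minimum. From electronic to Gibbs free energy a barrier adds three changes: zero-point energy, thermal enthalpy, and entropy times minus the temperature. The barrier goes from 25.5 kcal/mol in electronic energy to 23.7 kcal/mol in free energy: by -1.8 kcal/mol. By itself the entropy term is -0.1 kcal/mol: on one molecule's way to the saddle point, translation and nearly all rotation stay as they were. 606 reactions counted for the class: a median correction of -1.8 kcal/mol, four in five between -2.4 kcal/mol and -1.3 kcal/mol; here it lies inside that range. Taking 1.8 kcal/mol off the electronic barrier of each of these reactions gave the one in free energy to within 0.6 kcal/mol in at least four cases in five: the margin to keep. Here: 23.7 kcal/mol with the median correction, 23.7 kcal/mol by the calculation: 0.0 kcal/mol apart, inside the margin.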